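Look at `C/[N:7]=[C:4](\O)C[N:5]=[O:2]` as drawn. N7 carries a methyl group and is double-bonded to C4. C4 bears a hydroxyl group and a methylene group, and that methylene leads on to the nitroso group, N5 double-bonded to O2. The chain from N7 through C4, the methylene carbon and N5 to O2 counts five atoms, so joining its two ends closes a five-membered ring.

That is what the step does, written out as `C/[N:7]=[C:4](\O)C[N:5]=[O:2]>>C[N+:7]1=[C:4](O)C[N-:5][O:2]1`. N7-O2 forms. N5-O2 drops to a single bond. The product `C[N+:7]1=[C:4](O)C[N-:5][O:2]1` is drawn with a formal positive charge on N7, which now holds the methyl group, C4 and O2, and a formal negative charge on N5, which sits between the methylene carbon and O2. A neutral open chain turns into a ring with separated formal charges.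

For somebody planning around such a closure, the questions are plain. How high is the saddle point above the open chain? And how far does that figure depend on the level chosen for the energy, when the structures stay as they were optimised?

A word on conventions comes before any energy: the level is B3LYP-D3(BJ)/def2-SVP in the gas phase and the energies are given in electronic energy, unless something else is named; a barrier is counted from the minimum at the reactant end of the path.

The saddle point and the minima on both sides were located at that level, and the two other levels are single points on those structures. The shifts come ahead of the barriers. For the M06-2X single points, in electronic energy in the gas phase, the change from B3LYP-D3(BJ)/def2-SVP to M06-2X/def2-TZVP//B3LYP-D3(BJ)/def2-SVP moves the barrier, counted from the minimum at the reactant end of the path, by 0.9 kcal/mol, which counts as about the same. For the second set of single points, in electronic energy in the gas phase, the change from B3LYP-D3(BJ)/def2-SVP to ωB97M-V/def2-TZVP//B3LYP-D3(BJ)/def2-SVP moves the barrier, counted from the minimum at the reactant end of the path, by 0.3 kcal/mol, which counts as about the same.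

Now the heights themselves, in the same order of levels: on the geometries optimised at B3LYP-D3(BJ)/def2-SVP, the saddle point's and those of the minima on both sides, the barrier in electronic energy above the minimum at the reactant end of the path in the gas phase comes to 66.8 kcal/mol at B3LYP-D3(BJ)/def2-SVP, 67.8 kcal/mol at M06-2X/def2-TZVP and 67.1 kcal/mol at ωB97M-V/def2-TZVP.

What does the ring cost once it is closed? At the geometry's own level the calculation finds a reaction energy in electronic energy between the minima at the two ends of the path at B3LYP-D3(BJ)/def2-SVP in the gas phase that comes to 65.9 kcal/mol. The next level yields a reaction energy in electronic energy between the minima at the two ends of the path at M06-2X/def2-TZVP//B3LYP-D3(BJ)/def2-SVP in the gas phase that comes to 67.5 kcal/mol. The third level returns a reaction energy in electronic energy between the minima at the two ends of the path at ωB97M-V/def2-TZVP//B3LYP-D3(BJ)/def2-SVP in the gas phase that comes to 66.7 kcal/mol.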